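In the reaction `[H]/N=[C:2](\[NH-:6])[N@@+:4]1(N)C[C:3]1=C>>[H]/N=[C:2]1\[NH:6][C:3](=C)C[N:4]1N`, three nitrogens stand on C2 of the reactant: the imine nitrogen with its hydrogen, N6 with one hydrogen and a formal negative charge, and N4. Steps of two public data sets, computed anew, with the same pattern of forming, breaking and order-changing bonds between the same elements make up its class.

What sits at N4 and C3 in the reactant? N4 carries a formal positive charge and has four neighbours: C2, an amino group, C3 and a methylene carbon. N4, C3 and that methylene carbon make up a three-membered ring. C3 also carries an exocyclic methylene group through a double bond. The two formal charges lie on N6 and N4, both neighbours of C2, and the molecule as a whole is neutral.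

Which bonds change? C3 exchanges one nitrogen partner for another, from N4 to N6. N6-C3 forms and N4-C3 breaks. N6-C2 and N4-C2 are drawn as single bonds on both sides of the arrow. At the saddle point the reacting atoms form a ring of four atoms: N6, C2, N4 and C3.

What is new in the product? It is a neutral molecule with a five-membered ring of C2, N6, C3, the methylene carbon and N4. N6 now links C2 to C3 and has its hydrogen but no formal charge. N4 is a neutral nitrogen with three neighbours, one of them its amino group. C3 has its exocyclic methylene group, and C2 has its imine nitrogen outside the ring.

Electronic energies in the gas phase, barriers from the minimum at the reactant end of the path; both levels on geometries from B3LYP-D3(BJ)/def2-SVP. -2.1 kcal/mol: by so much this step's barrier moves from M06-2X/def2-TZVP, 26.4 kcal/mol, to ωB97M-V/def2-TZVP, 24.3 kcal/mol. Its class, 59 steps computed alike, has a median of -0.1 kcal/mol for that change, with eight of ten from -1.8 kcal/mol to +0.6 kcal/mol: this step lies under the lower end of that span. The class's median move, -0.1 kcal/mol, is small: what counts on a next step of this class computed alike is the allowance: the barrier at M06-2X/def2-TZVP with the median added came within 1.7 kcal/mol of the barrier at ωB97M-V/def2-TZVP in eight of ten or more of these steps. For this step the sum did not come within the allowance: 26.3 kcal/mol, 2.0 kcal/mol from its barrier at ωB97M-V/def2-TZVP; with nothing added the two barriers lie 2.1 kcal/mol apart; this step is one of the 59 steps counted.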